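Student: Which bonds have to be made and broken in `COC(=O)[N-:9]/[N+:5](C)=[N:4]/C.C/[CH:6]=[CH:2]\C>>COC(=O)[N:9]1[N:5](C)[N:4](C)[C@H:6](C)[C@@H:2]1C`, and how high is its barrier?

Tutor: Two new bonds have to be made, N4-C6 and N9-C2. N4-N5 drops to a single bond. C6-C2 drops to a single bond. The step drawn here, read from left to right, is a 1,3-dipolar cycloaddition of an azimine to an alkene. Look at the azimine, `C/[N:4]=[N+:5](\C)[N-:9]C(=O)OC`, whose chain of three nitrogens runs N4, N5, N9. N4 carries a methyl group and is drawn double-bonded to N5, which carries a second methyl group and the formal positive charge. N9 carries the formal negative charge and a methoxycarbonyl group. The alkene, `C/[CH:6]=[CH:2]\C`, has its two methyl groups cis across C6-C2. C6 and C2 each carry one methyl group and one hydrogen. At the saddle point the reacting atoms form a ring of five atoms, endo with methyl as the reference group. The product, `COC(=O)N1[C@@H](C)[C@@H](C)N(C)N1C`, is a five-membered ring of three nitrogens and two carbons, and it carries no formal charge.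

The zero of every barrier is the separated molecules; barriers are told in electronic energy, at B3LYP-D3(BJ)/def2-SVP; a solvent model enters by single points alone, on the geometries optimised in the gas phase. This step's barrier is 9.3 kcal/mol in a conductor-like polarizable continuum model of acetonitrile and 9.1 kcal/mol in the SMD (solvation model based on density) continuum model of acetonitrile: a change of -0.2 kcal/mol. Taking the 224 counted steps of the class together, the barrier shifts by a median of -0.7 kcal/mol, in eight of ten steps by -1.2 kcal/mol to -0.3 kcal/mol; this step belongs to those counted and lies above that span. If a further step of this class is in question, take 0.7 kcal/mol off its barrier in the conductor-like model of acetonitrile to estimate the one in the SMD model of acetonitrile, plus or minus 0.5 kcal/mol (so far does the span reach from its median); no error of a continuum model is in that margin, only the spread of the shift; the margin of this class is larger than half of its median shift (0.5 kcal/mol against 0.7 kcal/mol): in eight of ten counted steps the barrier shifts the same way, by -1.2 kcal/mol at one end and -0.3 kcal/mol at the other. Carried out on this step, the rule gives 9.3 kcal/mol less 0.7 kcal/mol, that is 8.6 kcal/mol, while the SMD model of acetonitrile gives 9.1 kcal/mol, so that 0.5 kcal/mol lies between the two, inside the margin; had nothing been taken off, only 0.2 kcal/mol would lie between the two: this step is served better without the rule; the margin goes by the span's longer side, so a step past the end that lies nearer the median may still be inside it.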